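What does one methyl group on the carbon that receives a migrating hydrogen do to the climb? Look at the two reactions with me. The hydrogen member is `Nc1c[cH:3][cH:5][o:4]1>>NC1=C[CH2:3][C-:5]=[O+:4]1`, and the methyl member is `C[c:3]1cc(N)[o:4][cH:5]1>>C[C@@H:3]1C=C(N)[O+:4]=[C-:5]1`. In each, H5 starts on C5, the ring carbon next to O4, and ends on the neighbouring carbon C3. C5-H5 breaks and C3-H5 forms, and the three atoms C3, C5 and H5 make up the reacting ring. The product is drawn with a negative formal charge on C5 and a positive one on O4.

Where does the change sit? Directly on C3, an atom that receives a new bond: it carries a hydrogen in one member and a methyl group in the other. Everything else is the same as drawn. You now have three questions. How high is each barrier? How does H5 sit between its two carbons at the saddle point? Where does the step end?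

Before any energy, a word on convention: unless something else is named, an energy here is an electronic energy at ωB97M-V/def2-TZVP on geometries from B3LYP-D3(BJ)/def2-SVP in the gas phase, and a barrier is counted from the minimum at the reactant end of the path. For the pair, the calculation gives that the barrier in electronic energy above the minimum at the reactant end of the path at ωB97M-V/def2-TZVP//B3LYP-D3(BJ)/def2-SVP in the gas phase of the methyl member and that of the hydrogen member lie 0.6 kcal/mol apart, which counts as about the same.

Now the transition states. The methyl group stands on C3. The bond to ask about at once is C3-H5, alongside its partner C5-H5. For the distances, the calculation gives that C5-H5 at the transition state of the hydrogen member, 1.43 Å, is longer than C3-H5, 1.25 Å. Turn to the other member, where C3-H5 at the transition state of the methyl member, 1.24 Å, is shorter than C5-H5, 1.45 Å.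

How far has each bond come? Note that by bond order is meant the Wiberg bond order in the IAO basis, at B3LYP-D3(BJ)/def2-SVP. By that measure, C5-H5 and C3-H5 are about equally far along at the transition state of the hydrogen member, and C5-H5 and C3-H5 are about equally far along at the transition state of the methyl member. Set side by side, the two members are about the same in the C3-H5 distance, the C5-H5 distance, the share of its change in bond order that C3-H5 has made and the share of its change in bond order that C5-H5 has made, all at the transition state. As for the place along the path, the transition state is late in both members.

And where does the step end? The calculation gives that the reaction energy in electronic energy between the minima at the two ends of the path at ωB97M-V/def2-TZVP//B3LYP-D3(BJ)/def2-SVP in the gas phase for the hydrogen member, 53.0 kcal/mol, is lower than that for the methyl member, 55.2 kcal/mol.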